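Which bonds have to be made, and which have to go, in `CC[CH:3]=[C:7]=O.CC[CH:2]=[C:9]=O>>CC[C@H:3]1[C:7](=O)[C@H:2](CC)[C:9]1=O`? As drawn, from left to right, this step is a [2+2] cycloaddition of two ketenes to a cyclobutane-1,3-dione. You need to make C3-C9 and C7-C2, two new bonds, each joining a carbon of one molecule to a carbon of the other. And what goes? C3-C7 drops to a single bond, and C2-C9 drops to a single bond. Now look at what you start from. The two reactants are the same compound, a ketene with an ethyl group on its end carbon. In one molecule, C3 bears the ethyl group and a hydrogen, and C7 carries the oxygen through a double bond. In the other, C2 bears the ethyl group and a hydrogen, and C9 carries the oxygen in the same way. What do you end up with? The product is one molecule, built on a four-membered ring. Follow that ring from C3 and you meet C7, C2 and C9, and then you are back at C3. Where do the groups sit? C7 and C9 are ketone carbons, each double-bonded to its oxygen. C3 and C2 are stereocentres in the product, and the drawing gives each a defined configuration. The energies are electronic, in the gas phase; one set of geometries, optimised at B3LYP-D3(BJ)/def2-SVP, serves both levels; reaction energies are differences between the separate, relaxed molecules of the two sides. At B3LYP/def2-SVP this step's reaction energy is -24.4 kcal/mol; at B3LYP-D3(BJ)/def2-SVP it is -30.5 kcal/mol: a shift of -6.1 kcal/mol. For this class (52 counted steps), the shift has its median at -7.3 kcal/mol; -7.9 kcal/mol to -5.2 kcal/mol holds eight of ten; among those counted, this step lies inside that span. With a further step of this class in hand, take 7.3 kcal/mol off its reaction energy at B3LYP/def2-SVP to estimate the one at B3LYP-D3(BJ)/def2-SVP, usually to within 2.1 kcal/mol, as far as that span reaches from the median; the margin tells how well the one level can stand in for the other in this class, not how accurate either is. This step by the rule: -24.4 kcal/mol less 7.3 kcal/mol comes to -31.7 kcal/mol; at B3LYP-D3(BJ)/def2-SVP the calculation gives -30.5 kcal/mol; the difference, 1.2 kcal/mol, is inside the margin.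

How often such an estimate holds was counted on some computed cases of the class; for further cases it may hold less often.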